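`C[C@@H:7]1[CH2:6][C:3](CC#N)=[N:9]1>>C/[CH:7]=[N:9]\[C:3](CC#N)=[CH2:6]`

`C[C@@H:7]1[CH2:6][C:3](c2c(F)c(F)c(F)c(F)c2F)=[N:9]1>>C/[CH:7]=[N:9]\[C:3](c1c(F)c(F)c(F)c(F)c1F)=[CH2:6]`

The pair shown is made of two reactions of a single class: from left to right as drawn, a four-electron ring opening of a 1-azetine each time.

The cyanomethyl member and the pentafluorophenyl member share one core: a four-membered ring of one nitrogen and three carbons, with a methyl group on one ring carbon and a further group on another. On the left-hand side of each reaction the ring atoms run C3, C6, C7, N9. C3 carries a double bond to N9, C6 is a methylene carbon, and C7 carries the methyl group and a hydrogen. On the right-hand side the ring is gone, and an open chain stands in its place, with the atoms in the order C6, C3, N9, C7.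

The change in the drawing is the same for both members. C6-C7 breaks, and no connection appears between atoms that were unbonded on the left. C3-N9 drops to a single bond. C6-C3 rises to a double bond. N9-C7 rises to a double bond.

The one group that is changed sits on C3, on both sides of the arrow. In the cyanomethyl member it is a methylene carbon bearing a cyano group, joined to C3 through that methylene carbon. In the pentafluorophenyl member it is a benzene ring with fluorine on five carbons, joined to C3 through the sixth. Either way the group stands directly on an atom whose bonds change, and C3 is the neighbour of C6, one end of the bond that breaks.

Both reaction energies are defined alike: the difference between the reactant and the product, each at its lowest located minimum, with the left-hand side subtracted; reaction energies are ranked with their signs, the more negative being the lower, and not ranked at 1.0 kcal/mol or less apart; in the solvent model no structure is relaxed again: reactants and products stand as optimised in the gas phase; only the medium changes; the reaction energies stay electronic and at B3LYP-D3(BJ)/def2-SVP.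

Taken in the gas phase, the reaction energy is -5.9 kcal/mol in the cyanomethyl member's case and -3.4 kcal/mol in the pentafluorophenyl member's: the cyanomethyl member is lower in reaction energy by 2.5 kcal/mol.

In a conductor-like polarizable continuum model of toluene the reaction energy of the cyanomethyl member is -5.3 kcal/mol and that of the pentafluorophenyl member -2.9 kcal/mol; the cyanomethyl member's reaction energy is the lower of the two, by 2.4 kcal/mol.

On paper, the pentafluorophenyl member's reaction forwards and the cyanomethyl member's backwards add up to an exchange, whose energy is the pentafluorophenyl member's reaction energy less the cyanomethyl member's.

On going from the gas phase to the conductor-like model of toluene the reaction energy of the cyanomethyl member shifts by +0.6 kcal/mol, the one of the pentafluorophenyl member by +0.5 kcal/mol; the difference reads +2.5 kcal/mol in the gas phase and +2.4 kcal/mol in the conductor-like model of toluene and so changes by 0.1 kcal/mol.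

Within the class (313 counted pairs from 264 reactions), a pair's difference changes by a median of 0.2 kcal/mol, against 0.5 kcal/mol for a reaction energy alone, both as sizes; in eight pairs out of ten the change is 0.5 kcal/mol or less; ranking is possible in the gas phase for 232 pairs: in the conductor-like model of toluene the ranking comes out the same in 225, opposite in none, too close to call in 7; this pair was itself counted.

Given a further pair from this class, no correction is applied: the difference in the gas phase is taken over in the conductor-like model of toluene, and eight times out of ten that misses by 0.5 kcal/mol or less; of the 232 ranked pairs the ranking survives in 225; one reaction energy alone shifts by 0.5 kcal/mol in the median, at least double the 0.2 kcal/mol of a difference; agreement between the two settings is counted; the accuracy of the continuum model is a separate matter.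

Held against that rule, this pair's difference changes by 0.1 kcal/mol, within the rule's 0.5 kcal/mol; and the cyanomethyl member keeps the lower reaction energy from the gas phase to the conductor-like model of toluene.

How often such an estimate holds was counted on some computed cases of the class; for further cases it may hold less often.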